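`C[C:6]1=[C:7](C)[C@@H:2](Br)[C:3]1=O`

Start with what sits on the ring. C2 carries a bromine and a hydrogen and is joined to the carbonyl carbon C3. C6 and C7 are the two ends of the ring double bond, and each carries a methyl group. C6 is joined to C3, and C7 is joined to C2. The reaction as drawn is `C[C:6]1=[C:7](C)[C@@H:2](Br)[C:3]1=O>>C[C:6](/[C:7](C)=[CH:2]/Br)=[C:3]=O`.

As drawn, from left to right, this step is an electrocyclic ring opening of a cyclobutenone to a vinylketene.

C3-C2 breaks, C3-C6 rises to a double bond, C7-C2 rises to a double bond, and C6-C7 drops to a single bond. C3 ends up as the middle carbon of the ketene, and the bromine stays on C2, now an alkene carbon.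

The forecaster reasoned that the barrier depended on how readily the four-membered ring would let C3-C2 stretch while the pi electrons reorganised. The methyl groups on C6 and C7 were expected to take a little off the barrier. The forecaster thought the bromine would weaken C3-C2 and ease the barrier a little further. For the overall step, the forecaster argued that opening the four-membered ring would roughly pay for turning a carbonyl into a ketene. It expected the methyl groups to keep the step only mildly uphill.

Now for real numbers: the level is ωB97M-V/def2-TZVP//B3LYP-D3(BJ)/def2-SVP in the gas phase and the energies are given in electronic energy, unless something else is named; a barrier is counted from the reactant at its lowest located minimum. How high is the climb? The calculation gives a barrier in electronic energy above the reactant at its lowest located minimum at ωB97M-V/def2-TZVP//B3LYP-D3(BJ)/def2-SVP in the gas phase that comes to 29.2 kcal/mol. As to the height of that climb, the blind forecast of 26.0 kcal/mol for the barrier in electronic energy above the reactant at its lowest located minimum at ωB97M-V/def2-TZVP//B3LYP-D3(BJ)/def2-SVP in the gas phase came out 3.2 kcal/mol too low.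

Next the vibrations go in, one kind of energy at a time. With zero-point energy included, the step shows a barrier in electronic energy with zero-point energy above the reactant at its lowest located minimum at ωB97M-V/def2-TZVP//B3LYP-D3(BJ)/def2-SVP in the gas phase that comes to 27.5 kcal/mol. For enthalpy, the figure is a barrier in enthalpy above the reactant at its lowest located minimum at ωB97M-V/def2-TZVP//B3LYP-D3(BJ)/def2-SVP in the gas phase that comes to 27.7 kcal/mol. Moving on to free energy, the step has a barrier in free energy (harmonic, 1 atm) above the reactant at its lowest located minimum at ωB97M-V/def2-TZVP//B3LYP-D3(BJ)/def2-SVP in the gas phase that comes to 27.3 kcal/mol.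

The treatment of low modes after Grimme gives each vibration an entropy somewhere between that of a harmonic oscillator and that of a free rotor, closer to the rotor the softer the vibration, and it leaves zero-point energy and enthalpy harmonic. With that treatment, the step has a barrier in free energy (low modes after Grimme, 1 atm) above the reactant at its lowest located minimum at ωB97M-V/def2-TZVP//B3LYP-D3(BJ)/def2-SVP in the gas phase that comes to 27.3 kcal/mol. Switching the standard state, the harmonic route shows a barrier in free energy (harmonic, 1 M) above the reactant at its lowest located minimum at ωB97M-V/def2-TZVP//B3LYP-D3(BJ)/def2-SVP in the gas phase that comes to 27.3 kcal/mol. The route with the low-mode treatment shows a barrier in free energy (low modes after Grimme, 1 M) above the reactant at its lowest located minimum at ωB97M-V/def2-TZVP//B3LYP-D3(BJ)/def2-SVP in the gas phase that comes to 27.3 kcal/mol.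

One molecule reacts here, and the count can also begin where the path itself starts. From there, the step has a barrier in electronic energy above the minimum at the reactant end of the path at ωB97M-V/def2-TZVP//B3LYP-D3(BJ)/def2-SVP in the gas phase that comes to 29.2 kcal/mol.

That leaves where the step leads. The path ends with a reaction energy in electronic energy between the minima at the two ends of the path at ωB97M-V/def2-TZVP//B3LYP-D3(BJ)/def2-SVP in the gas phase that comes to 8.7 kcal/mol. The path also carries a reaction energy in electronic energy between the minima at the two ends of the path at B3LYP-D3(BJ)/def2-SVP in the gas phase that comes to 7.4 kcal/mol. The step shows a reaction energy in electronic energy between the separate, relaxed molecules of the two sides at ωB97M-V/def2-TZVP//B3LYP-D3(BJ)/def2-SVP in the gas phase that comes to 6.1 kcal/mol. The blind forecast of 4.0 kcal/mol for the reaction energy in electronic energy between the separate, relaxed molecules of the two sides at ωB97M-V/def2-TZVP//B3LYP-D3(BJ)/def2-SVP in the gas phase came out 2.1 kcal/mol too low.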